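Begin at the reactant end of the path, before any bond has started to change. You have this reaction in front of you: `[CH:5]#[N+:4][NH-:9].C[C:3](c1ccoc1)=[O:7]>>C[C@:3]1(c2ccoc2)[NH:9][N:4]=[CH:5][O:7]1`. As drawn, from left to right, this step is a 1,3-dipolar cycloaddition of a nitrile imine to a carbonyl group.

What stands on the left? Two molecules. Take the chain of three heavy atoms, C5, N4 and N9. C5 carries one hydrogen and is joined to N4 by a triple bond. N4 bears the formal positive charge. N9 bears the formal negative charge and one hydrogen, and a single bond joins it to N4. What else sits on the two ends of this chain? Nothing: each end has its one hydrogen and no other substituent.

Now the second molecule. Its carbonyl carbon is C3, its carbonyl oxygen is O7, and a double bond joins them. What does C3 carry besides O7? A methyl group on one side and a furan ring on the other. The furan ring is attached through a ring carbon one atom removed from the ring oxygen. O7 has no neighbour except C3.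

Which bonds have to change on the way to the right-hand side? Two bonds form. The new bond C5-O7 joins one end of the chain to the carbonyl oxygen, and the new bond N9-C3 joins the other end to the carbonyl carbon. No bond breaks as drawn. O7-C3 drops to a single bond. C5-N4, triple on the left, drops to a double bond. The formal charges on N4 and N9 are gone on the right, and C5 and N9 each keep their hydrogen.

What do you get? The product holds a five-membered ring that runs from C3 to N9, on to N4, C5 and O7, and back to C3. C3 now has four different neighbours: O7, N9, the methyl group and the furan ring. It is drawn as a stereocentre. The furan ring is drawn the same on both sides of the arrow.

Between the two ends lies the saddle point, and there the reacting atoms C5, O7, C3, N9 and N4 form a ring of five atoms.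

At B3LYP-D3(BJ)/def2-SVP in the gas phase: electronic energies, counted from the complex of the two partners; a bond's progress is the share made of its change in Wiberg bond order between the path's two ends. The barrier comes to 14.1 kcal/mol, the reaction energy to -37.9 kcal/mol. At the saddle point C5-O7 measures 2.00 Å (bond order 0.31) and N9-C3 measures 2.24 Å (bond order 0.26). On the mean the two forming bonds have come 28% of their way at the saddle point; the 54 steps of its class computed alike show a median of 26%, eight of ten between 25% and 29%: this step lies at the upper edge of that span, within a point of its end. Of these steps the half with a reaction energy of -42.9 kcal/mol or under has its saddle points at a median of 26%, the other half at 27%: within a point of each other: in this class the two halves do not part; this step is of the less downhill half. Its class beside two others computed alike, in the order of their median reaction energies; each gives that median and the median of how far the bonds have come at the saddle points: this step's own class, 54 steps: -42.9 kcal/mol, 26%; 165 steps of the kind a [3,3]-sigmatropic rearrangement of an allylic cyanate or thiocyanate to an isocyanate or isothiocyanate: -29.7 kcal/mol, 38%; 386 steps of the kind a cheletropic loss of carbon monoxide from a cyclic ketone to a diene: +28.9 kcal/mol, 58%. In this step's class the bonds have come within 3 points of the class's median in eight of ten or more of the steps: so much to allow for on a next step of the class.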